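Two molecules stand at the start. The first is `C1C[C:6](=[CH2:8])[C:2]1=[CH2:4]`, a four-membered carbon ring that carries two methylene groups on neighbouring ring atoms. C4 is double-bonded to C2, C8 is double-bonded to C6, and a single bond joins C2 and C6, with the two remaining ring carbons closing the ring behind them. The two double bonds make up a diene with C4 and C8 as its ends. The second molecule is `Fc1cccc([CH:7]=[O:1])c1`, an aldehyde: C7 carries a hydrogen, a double bond to O1 and a benzene ring, and that ring bears a fluorine meta to C7. The reaction as drawn joins the two: `C1C[C:6](=[CH2:8])[C:2]1=[CH2:4].Fc1cccc([CH:7]=[O:1])c1>>Fc1cccc([C@@H:7]2[CH2:4][C:2]3=[C:6](CC3)[CH2:8][O:1]2)c1`.

Two bonds form, C4-C7 and C8-O1. C2-C6 rises to a double bond, while C4-C2, C6-C8 and C7-O1 each drop to a single bond. The drawn product is `Fc1cccc([C@@H:7]2[CH2:4][C:2]3=[C:6](CC3)[CH2:8][O:1]2)c1`: a six-membered ring holding O1, fused at C2 and C6 to the original four-membered ring, with the fluorophenyl group on C7. Both paths make these same bonds and end at this same structure. What separates them is their name, exo or endo, and at both transition states the reacting atoms form a ring of six atoms.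

The forecaster reasoned that the endo approach would give the fluorophenyl ring attractive contact with the diene framework. The forecaster thought that the single aryl group of an aldehyde would bring only a modest penalty. The forecaster assumed that the fluorine would make the ring a somewhat better partner for that contact. The methylene groups of the four-membered ring were expected to add a small repulsion. The forecaster expected that the endo transition state would lie slightly below the exo one, by a narrow gap.

The level is ωB97M-V/def2-TZVP//B3LYP-D3(BJ)/def2-SVP in the gas phase, the energies are given in electronic energy and a barrier is counted from the separated molecules, unless something else is named. The blind forecast that the endo path would have the lower barrier holds: the barrier in electronic energy above the separated molecules at ωB97M-V/def2-TZVP//B3LYP-D3(BJ)/def2-SVP in the gas phase on the endo path, 23.9 kcal/mol, is lower than that on the exo path, 26.5 kcal/mol. On the size of the separation, the blind forecast of 1.2 kcal/mol for the gap by which the endo path would lie below the other, both barriers taken in electronic energy above the separated molecules at ωB97M-V/def2-TZVP//B3LYP-D3(BJ)/def2-SVP in the gas phase, came out 1.4 kcal/mol too small, which counts as a hit.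

The geometries of the two saddle points come next, with the exo path as the starting point. The exo saddle point shows 2.08 Å for C4-C7 and 1.92 Å for C8-O1 at the exo transition state. Bond orders are Wiberg bond orders in the IAO basis, at B3LYP-D3(BJ)/def2-SVP. On that measure, C4-C7 and C8-O1 are about equally far along at the exo transition state, and the structure has a synchronicity of 0.97 at the exo transition state. The two forming bonds have made 47% of their change in bond order on average at the exo transition state.

The endo saddle point shows 2.01 Å for C4-C7 and 1.99 Å for C8-O1 at the endo transition state, and it has a synchronicity of 0.89 at the endo transition state. The two forming bonds have made 46% of their change in bond order on average at the endo transition state. For the placing of these structures along the reaction coordinate, the transition state is central in both paths.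

The two paths can now be set against each other. Between them, the barrier in electronic energy above the separated molecules at ωB97M-V/def2-TZVP//B3LYP-D3(BJ)/def2-SVP in the gas phase of the exo path lies 2.6 kcal/mol above that of the endo path, and the endo path is favoured over the exo path, of the paths computed. A second pair of barriers stands beside these: the barrier in electronic energy above the separated molecules at B3LYP-D3(BJ)/def2-SVP in the gas phase on the endo path, 19.0 kcal/mol, is lower than that on the exo path, 21.5 kcal/mol. For the product side, the reaction energy in electronic energy between the separate, relaxed molecules of the two sides at ωB97M-V/def2-TZVP//B3LYP-D3(BJ)/def2-SVP in the gas phase on the endo path, -20.9 kcal/mol, and that on the exo path, -20.9 kcal/mol, are about the same.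

The remaining question concerns the structures at the two saddle points. On the mean progress of the new bonds, the mean share of their change in bond order that the two forming bonds have made at the endo transition state, 46%, and that at the exo transition state, 47%, are about the same. The individual distances differ between the paths: C4-C7 at the exo transition state, 2.08 Å, is longer than that bond at the endo transition state, 2.01 Å, and C8-O1 at the exo transition state, 1.92 Å, is shorter than that bond at the endo transition state, 1.99 Å. The synchronicity at the exo transition state, 0.97, is larger than that at the endo transition state, 0.89.

Does the C8-O1 distance at the transition state go along with the barrier in this pair?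

In this pair the lower barrier in electronic energy above the separated molecules at ωB97M-V/def2-TZVP//B3LYP-D3(BJ)/def2-SVP in the gas phase goes with the longer C8-O1 distance at the transition state.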